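What sits around the reacting atoms can be read straight off `N#CCC1(CC#N)C[C:6](=[O+:7][O-:2])C1>>N#CCC1(CC#N)C[C:6]2(C1)[O:7][O:2]2`. C6 is a ring carbon and bears no hydrogen. Two cyanomethyl groups stand together on one other ring carbon, two bonds from C6 along the ring in either direction, and each cyano group is held off the ring by its own methylene. The step drawn here, read from left to right, is a closure of a carbonyl oxide to a dioxirane. The molecule on the left is a cyclobutane with the carbonyl oxide built onto one ring corner. In that group C6 is double-bonded to O7, O7 carries a formal plus charge and O2, at the open end, carries a formal minus charge, so the molecule is neutral overall. The molecule on the right is the same cyclobutane carrying a dioxirane, a three-membered ring of one carbon and two oxygens. That ring shares a single corner atom with the cyclobutane, so the product is a spiro compound. The new bond on the product side is C6-O2, which closes the open end of the oxygen chain back onto the carbon. C6-O7 drops to a single bond. Both formal charges are gone on the right. Throughout this class one molecule becomes another; both reaction energies are taken between the reactant and the product, each at its lowest located minimum, the reactant side's energy being taken off the product side's; everything here is at B3LYP-D3(BJ)/def2-SVP in the gas phase, the geometries and harmonic frequencies too; 298.15 K, every species an ideal gas at 1 atm; the entropy term means minus the temperature times the entropy of the product side less that of the reactant side, so lost entropy shows as a plus. This step's reaction energy is -22.8 kcal/mol in electronic energy and -21.6 kcal/mol in free energy: a correction of +1.2 kcal/mol. By itself the entropy term is +0.8 kcal/mol: no molecule is gained or lost, so almost none of the free motion becomes vibration, or vibration free motion; zero-point energy and thermal enthalpy make up the other +0.4 kcal/mol of the correction. Over all 17,607 computed steps in which one molecule becomes another, whatever their class, none larger than 26 non-hydrogen atoms, the corrections have their median at +0.1 kcal/mol; -1.6 kcal/mol to +3.1 kcal/mol holds four in five; for a step whose class is not counted, that gives the rule by the count of molecules: the electronic reaction energy as it stands, margin 3.0 kcal/mol. Within the class, over 32 counted steps, the correction has its median at +1.1 kcal/mol; +0.3 kcal/mol to +1.6 kcal/mol holds four of five; this step lies inside that range. The class's own rule puts the reaction energy in free energy of a further step of the class at its electronic reaction energy plus 1.1 kcal/mol, margin 0.8 kcal/mol, that range's farthest reach from its median, which covers at least four in five of the counted steps; the two margins come from how far the corrections scatter; the error of the level itself is in neither; this class's margin exceeds half of its median correction (0.8 kcal/mol against 1.1 kcal/mol): four in five counted steps are corrected the same way, by anything from +0.3 kcal/mol to +1.6 kcal/mol, so the class's rule gives the sign rather than the amount. On this step the rule by the count of molecules adds nothing: -22.8 kcal/mol against -21.6 kcal/mol computed, 1.2 kcal/mol apart, inside the count's margin of 3.0 kcal/mol. With the class's median instead, -22.8 kcal/mol plus 1.1 kcal/mol makes -21.7 kcal/mol, 0.1 kcal/mol away from the computed -21.6 kcal/mol, inside the class's margin of 0.8 kcal/mol; here the class's rule comes nearer.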